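`C[C:9](C)=[CH:7][CH2:2][O:6][S@@:1](=O)c1cccc([N+](=O)[O-])c1`

Question: what does a 3-nitrophenyl group in place of a cyclopropyl group on S1 do to the barrier and the transition state of the step `C[C:9](C)=[CH:7][CH2:2][O:6][S@@:1](=O)c1cccc([N+](=O)[O-])c1>>C[C:9](C)([CH:7]=[CH2:2])[S:1](=O)(c1cccc([N+](=O)[O-])c1)=[O:6]`?

Both reactions share everything but that group. The chain runs from O6 through C2 and C7 to C9, which carries two methyl groups, and S1 keeps its second oxygen. In both, C9-S1 forms and C2-O6 breaks, while C7-C2 rises to a double bond, C9-C7 drops to a single bond and O6-S1 rises to a double bond. The atoms S1, O6, C2, C7 and C9 make up a ring of five atoms at the transition state. The 3-nitrophenyl member starts from `CC(C)=CCO[S@@](=O)c1cccc([N+](=O)[O-])c1`, the cyclopropyl member from `CC(C)=CCO[S@](=O)C1CC1`.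

The varied group therefore sits directly on a reacting atom, one that gains a bond in the step. Three questions are open. How high is each barrier? How far has each bond come at each transition state? Where does each reaction end?

The setting, unless another is named: electronic energy, ωB97M-V/def2-TZVP//B3LYP-D3(BJ)/def2-SVP, the gas phase, with a barrier measured from the reactant at its lowest located minimum. On the barrier, going from the cyclopropyl member to the 3-nitrophenyl member raises the barrier in electronic energy above the reactant at its lowest located minimum at ωB97M-V/def2-TZVP//B3LYP-D3(BJ)/def2-SVP in the gas phase by 1.8 kcal/mol, from 33.6 kcal/mol to 35.4 kcal/mol.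

For the transition states, by bond order is meant the Wiberg bond order in the IAO basis, at B3LYP-D3(BJ)/def2-SVP. The group stands on S1. The bond to ask about next is C9-S1, and then C2-O6. Taken member by member, C2-O6 is further along than C9-S1 at the transition state of the 3-nitrophenyl member, and at the transition state of the cyclopropyl member, C9-S1 is less advanced than C2-O6. Set side by side, the two members are about the same in the mean share of their change in bond order that the two forming and breaking bonds have made, the share of its change in bond order that C9-S1 has made, the share of its change in bond order that C2-O6 has made and the synchronicity, all at the transition state. On the position along the path, the transition state is central in both members.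

The end of the step comes next, with reactant and product of each member in view: the reaction energy in electronic energy between the reactant and the product, each at its lowest located minimum at ωB97M-V/def2-TZVP//B3LYP-D3(BJ)/def2-SVP in the gas phase for the 3-nitrophenyl member, -7.7 kcal/mol, is higher than that for the cyclopropyl member, -12.0 kcal/mol.

The geometry optimisations supply one further pair of barriers: the barrier in electronic energy above the reactant at its lowest located minimum at B3LYP-D3(BJ)/def2-SVP in the gas phase for the cyclopropyl member, 32.1 kcal/mol, is lower than that for the 3-nitrophenyl member, 35.9 kcal/mol.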